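The bonds to be made and broken stand in `C[S@+:6]([CH2-:8])[CH2:7][CH2:3]c1ccoc1>>C[S:6][CH3:8].c1cc([CH:3]=[CH2:7])co1`: H3-C8 forms, and H3-C3 and C7-S6 break.

The step drawn here, read from left to right, is an alpha',beta elimination of a free sulfonium ylide over five centres, the ylide carbon taking the beta hydrogen, giving an alkene and a sulfide.

What is the reactant? `[CH2-:8][S@@+:6](C)[CH2:7][CH2:3]c1ccoc1` is neutral overall and has two formal charges on neighbouring atoms: S6 carries the plus charge, and C8, a methylene carbon bonded to S6, carries the minus charge. S6 bears three carbons: C8, a methyl group and C7.

What makes up the chain on S6? C7 is a methylene carbon bonded to C3, and C3 is a second methylene carbon, with H3 as one of its two hydrogens. C3 also bears a furan ring, five atoms with one oxygen, joined at a ring carbon that is not bonded to the oxygen.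

What is new in the products? C8 now bears three hydrogens, the former H3 among them, and S6 has no formal charge in the sulfide `CSC`, which is dimethyl sulfide. C3-C7 rises to a double bond in the alkene `[CH2:7]=[CH:3]c1ccoc1`, with C7 as its methylene end and C3 bearing the furan ring and one hydrogen.

Geometries from B3LYP-D3(BJ)/def2-SVP; on them electronic energies in the gas phase, barriers from the reactant at its lowest located minimum. 10.2 kcal/mol at B3LYP-D3(BJ)/def2-SVP, 13.5 kcal/mol at B3LYP-D3(BJ)/def2-TZVP: this step's barrier moves by +3.3 kcal/mol between the two. Its class, 62 steps computed alike, has a median of +3.5 kcal/mol for that change, with eight of ten from +3.1 kcal/mol to +4.0 kcal/mol: this step lies inside that span. For a next step computed alike expect the barrier at B3LYP-D3(BJ)/def2-TZVP within 0.5 kcal/mol of its barrier at B3LYP-D3(BJ)/def2-SVP plus the class's median: eight of ten or more of the counted steps lay inside. Left as they are, this step's two barriers are 3.3 kcal/mol apart; the sum with the median is 13.7 kcal/mol, 0.2 kcal/mol the distance left: within the allowance. This step belongs to the 62 steps counted.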